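`C(=O)(c1cc(C)cc(C)c1)[N:2]1[C@@H:3]([CH2:7][C@@H:4]([NH:1]Cc2c3ccccc3ncc2)[CH2:8][CH2:5]1)[CH2:6]Cc1ccccc1`

The part that moves is the ring path C5-C8-C4-C7-C3-N2, which the bond from C5 to N2 closes, in this amide: `C(=O)(c1cc(C)cc(C)c1)[N:2]1[C@@H:3]([CH2:7][C@@H:4]([NH:1]Cc2c3ccccc3ncc2)[CH2:8][CH2:5]1)[CH2:6]Cc1ccccc1`.

The step is a piperidine ring leaving its chair. The ring nitrogen N2 carries the dimethylbenzoyl group, C3 carries the phenylethyl chain through C6, and C4 carries the quinolinylmethylamino group through N1. Every bond stays in place along the way. Behind energies and structures stands the neural network potential OrbMol v2. N1 on C4 is equatorial and C6 on C3 is axial in the starting chair.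

The forecaster began at N2, reasoning that the aroyl group held this nitrogen flat, with the amide plane lying nearly in the local ring plane, and took that as the reason C6 started axial, since an equatorial group on C3 would have clashed with the amide. The start was judged a well-suited chair, with the quinolinylmethylamino group comfortably equatorial on C4. Leaving that chair meant forcing the torsions around C7, C4, C8 and C5 through near-eclipsed arrangements, and the ring section already flattened at N2 seemed to trim the cost, which put the barrier a little below the customary figure for a ring of this size. The twist-boat looked less penalised than in a simple ring, for the trans pair of substituents allowed C6 to stay pseudo-axial and N1 pseudo-equatorial while the contact between C6 and the axial hydrogens across the ring went away. The gas phase seemed to offer further help, as the twisted shape might lean the hydrogen on N1 toward the carbonyl oxygen or bring the aromatic groups together. The forecaster therefore placed the end well below the customary penalty and saw the aryl amide staying put, apart from a slight adjustment in twist.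

The two minima are a chair and a twist-boat. The potential imitates ωB97M-V/def2-TZVPD. Readings at N2 and over the whole ring trace the step. The total of the bond angles around N2 is about 355° in the chair, 360° at the top and about 360° in the twist-boat. The ring's puckering amplitude reads 0.59 Å at the top, against 0.57 Å in the chair and 0.75 Å in the twist-boat.

The forecast's estimates now meet the energies. Numbers mean gas-phase electronic energy, counted from the first minimum. The calculation yields a barrier of 8.1 kcal/mol. A single initial conformer stands behind the barrier. The forecast of 10.0 kcal/mol for the barrier ended up 1.9 kcal/mol too high. The second minimum sits 3.3 kcal/mol above the first. The twist-boat faces a return barrier of 4.8 kcal/mol. The forecast of 3.5 kcal/mol for the end minus the start lay 0.2 kcal/mol too high. A chair with an axial group need not be the lower of the ring's two chairs. This is the first leg of a ring inversion; the way on to the other chair was not computed.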